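`O[CH2:6][OH:4].[H]/[N:7]=[N:9]/N=C`

On seeing the two structures, the forecaster pictured H6 leaving C6 as a hydride and H4 leaving O4 as a proton. It reasoned that the oxygen lone pairs should push electron density toward C6 and make H6 hydridic. The forecaster thought that the nitrogen-nitrogen double bond should be polarized, with N9 ready to take the hydride and N7 ready to take the proton. It argued that this push-pull polarization should help the barrier. The forecaster expected the stretching of the C6-H6 bond and the puckering of the ring to demand reorganization all the same. For the geometry, it reasoned that a proton moving between oxygen and nitrogen should be advanced at the saddle point, so H4-N7 would be the shorter forming bond. The forecaster expected the hydride transfer to lag, which would leave H6-N9 the longer one. It reasoned that a clearly downhill step should pull the saddle toward the reactants. The forecaster also reasoned that the uneven proton motion should keep the saddle from being truly early, and it judged the transition state central.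

Now to the drawn structures. Partner A is `O[CH2:6][OH:4]`, which bears H4, H6, O4 and C6, and partner B is `[H]/[N:7]=[N:9]/N=C`, which bears N7 and N9. C6 carries two oxygens and two hydrogens, and H6 is one of those hydrogens. O4 carries H4, while the other hydroxyl group on C6 stays outside the reacting ring. In partner B, N7 carries one hydrogen and N9 is joined to the nitrogen of the methylene end. Two bonds form, H6-N9 and H4-N7, and two break, C6-H6 and O4-H4. In the drawn products, C6-O4 rises to a double bond and N9-N7 drops to a single bond. At the transition state the reacting atoms form a ring of six atoms.

Take the new bonds at the nitrogens. The optimised saddle point has H4-N7 measuring 1.29 Å at the transition state. The forecast of 1.25 Å for H4-N7 came out 0.04 Å too short, which counts as a hit. The same structure also has H6-N9 measuring 1.39 Å. The forecast of 1.45 Å for H6-N9 came out 0.06 Å too long, which counts as a hit. The two bonds that break come in with C6-H6 measuring 1.11 Å at the reactant end of the path and O4-H4 measuring 0.98 Å. At the saddle point the pair shows C6-H6 measuring 1.28 Å at the transition state and O4-H4 measuring 1.18 Å.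

By bond order is meant the Wiberg bond order in the IAO basis, by charge the IAO charge, at B3LYP-D3(BJ)/def2-SVP. How far has each bond come? On the nitrogen side, H6-N9 has made 43% of its change in bond order at the transition state, and H4-N7 has made 42% of its change in bond order. On the side of the old bonds, C6-H6 has made 43% of its change in bond order, and O4-H4 has made 41% of its change in bond order. On average the four forming and breaking bonds stand at 42% of their change in bond order, with a synchronicity of 0.99 at the transition state. The blind forecast that the transition state would be central holds: the transition state is central.

In the same structure, the bond order of H4-N7 at the transition state, 0.44, is larger than that of H6-N9, 0.38, and the bond order of O4-H4 at the transition state, 0.46, is smaller than that of C6-H6, 0.53. The two heavy-atom bonds of the ring show a bond order of 1.24 for C6-O4 at the transition state and a bond order of 1.38 for N9-N7. Between the partners, partner A has given up 0.15 e of charge at the transition state, and partner B has taken up 0.15 e of charge at the transition state. On the orbital side, the gap from the HOMO of partner A to the LUMO of partner B at B3LYP-D3(BJ)/def2-SVP, 6.4 eV, is smaller than the gap from the HOMO of partner B to the LUMO of partner A at B3LYP-D3(BJ)/def2-SVP, 8.3 eV.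

The saddle point carries a single imaginary frequency of 1570i cm-1, and the path runs in one stage. Within that motion, O4-H4 makes up 31% of the stretching of the four forming and breaking bonds in the imaginary mode, and H4-N7 makes up 30% of the stretching of the four forming and breaking bonds in the imaginary mode. For the other hydrogen, C6-H6 makes up 19% of the stretching of the four forming and breaking bonds in the imaginary mode, and H6-N9 makes up 20% of the stretching of the four forming and breaking bonds in the imaginary mode.

Now the price of all this. What follows is electronic energy at ωB97M-V/def2-TZVP on geometries from B3LYP-D3(BJ)/def2-SVP in the gas phase wherever nothing else is named, with each barrier counted from the complex of the two partners. Bending both partners into their saddle-point shapes is the opening bill: the electronic distortion energy of partner B at B3LYP-D3(BJ)/def2-SVP in the gas phase, 6.3 kcal/mol, is smaller than that of partner A, 38.3 kcal/mol. Against that bill stands an electronic interaction energy of -24.9 kcal/mol between the two distorted partners at the transition state at B3LYP-D3(BJ)/def2-SVP in the gas phase. For the whole step the calculation has a -19.5 kcal/mol reaction energy in electronic energy between the minima at the two ends of the path at ωB97M-V/def2-TZVP//B3LYP-D3(BJ)/def2-SVP in the gas phase. That leaves the climb itself, and keeping the structures of the saddle point and of the minima on both sides as B3LYP-D3(BJ)/def2-SVP gave them, the barrier in electronic energy above the complex of the two partners in the gas phase is 30.6 kcal/mol at B3LYP-D3(BJ)/def2-SVP, 38.6 kcal/mol at M06-2X/def2-TZVP and 39.4 kcal/mol at ωB97M-V/def2-TZVP. The blind forecast of 28.0 kcal/mol for the barrier in electronic energy above the complex of the two partners at ωB97M-V/def2-TZVP//B3LYP-D3(BJ)/def2-SVP in the gas phase came out 11.4 kcal/mol too low.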